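Bonds to make and break in `c1coc(C/[C:3](=[O+:9]/[O-:6])[CH2:8]c2ncco2)n1>>c1coc(C/[C:3]([O:9][OH:6])=[CH:8]/c2ncco2)n1`: H8-O6 has to form and H8-C8 has to break. The step drawn here, read from left to right, is a 1,4-shift of a hydrogen from the syn alkyl group of a carbonyl oxide to its end oxygen.

Start with the reactant, a carbonyl oxide. C3 has a double bond to O9, O9 holds the formal plus charge, and O6, bonded to O9 alone, holds the formal minus charge. Apart from O9, C3 has two carbon neighbours: C8 and an unlabelled methylene carbon. Note that both are methylene groups, and each bears an oxazole, a five-membered ring joined through the ring carbon between its ring oxygen and ring nitrogen. As drawn, O6 stands on the C8 side of the C3-O9 double bond. C8 carries H8, a second hydrogen and its oxazole.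

Now the product, a neutral vinyl hydroperoxide. O6 carries the former H8, O9 links O6 to C3, and neither oxygen has a formal charge. C3-O9 drops to a single bond and C8-C3 rises to a double bond. C8 now bears one hydrogen and its oxazole, and that oxazole is drawn on the same side of the new double bond as O9, across from the methylene arm on C3.

The barriers told here are electronic energies, all at B3LYP-D3(BJ)/def2-SVP; every barrier is taken from the reactant at its lowest located minimum; no structure was relaxed in a solvent model: each such model acts on the gas-phase geometries as they are. For this step the calculation gives a barrier of 20.1 kcal/mol in the gas phase and of 20.0 kcal/mol in a conductor-like polarizable continuum model of toluene, and the shift is -0.1 kcal/mol. In the class as counted, 62 steps, a median shift of +1.0 kcal/mol is found, and a span of +0.5 kcal/mol to +1.6 kcal/mol for eight of ten; this step belongs to those counted and lies below that span. As for a further step of this class, the barrier in the conductor-like model of toluene is estimated as the one in the gas phase plus 1.0 kcal/mol; the margin that goes with the estimate is 0.6 kcal/mol, the farthest that the span runs from its median; the margin is on the shift alone, not on how true the continuum model is; the margin of this class is larger than half of its median shift (0.6 kcal/mol against 1.0 kcal/mol): in eight of ten counted steps the barrier shifts the same way, by +0.5 kcal/mol at one end and +1.6 kcal/mol at the other. This step's barrier by the rule is 20.1 kcal/mol plus 1.0 kcal/mol, which is 21.1 kcal/mol; in the conductor-like model of toluene the calculation finds 20.0 kcal/mol, a distance of 1.1 kcal/mol, outside the margin; the barrier in the gas phase, left as it is, lies 0.1 kcal/mol from the value computed in the conductor-like model of toluene: nearer than the rule's estimate.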